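The bonds to be made and broken are read off the reaction as drawn, `O=c1o[cH:7][c:2](C(F)(F)F)[cH:5][cH:8]1.O=[N+]([O-])c1ccc([C:3]#[CH:1])cc1>>O=C1O[C@H:7]2[C:2](C(F)(F)F)=[CH:5][C@@H:8]1[C:3](c1ccc([N+](=O)[O-])cc1)=[CH:1]2`: C8-C3 and C7-C1 form, and no bond breaks. The first molecule on the left, `O=c1ccc(C(F)(F)F)co1`, is a six-membered unsaturated lactone whose ring holds one oxygen, one carbonyl carbon and four further carbons, and one of those four carries a trifluoromethyl group. The second, `C#Cc1ccc([N+](=O)[O-])cc1`, is a terminal alkyne with a para-nitrophenyl group on its inner carbon. The right side is one bicyclic molecule, `O=C1O[C@@H]2C=C(c3ccc([N+](=O)[O-])cc3)[C@H]1C=C2C(F)(F)F`. As drawn, from left to right, this step is a Diels-Alder reaction of a 2-pyrone with an alkyne.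

In the pyrone, the four carbons C7, C2, C5 and C8 make an unbroken chain, and the two ends of that chain, C7 and C8, are the atoms that take up the alkyne. C7 carries a hydrogen and is joined to the ring oxygen. C8 also carries a hydrogen and is joined to the carbonyl carbon. Of the two inner atoms, C2 bears the trifluoromethyl group and stands next to C7, while C5 carries a hydrogen and stands next to C8. On the alkyne, C3 bears the para-nitrophenyl group and C1 carries a hydrogen. The aryl-bearing carbon C3 is therefore the one that bonds to C8, and the terminal carbon C1 is the one that bonds to C7.

In its Kekulé form, the pyrone has double bonds at C2-C7 and C8-C5 and a single bond at C5-C2. In the same step, C2-C7 drops to a single bond, C8-C5 drops to a single bond, and C5-C2 rises to a double bond. The triple bond C3-C1 drops to a double bond. The product thus contains a new carbon ring running through C7, C2, C5, C8, C3 and C1, with its double bonds at C5-C2 and C3-C1. The ring oxygen and the carbonyl carbon stay bonded to each other and now form a lactone bridge between C7 and C8. In the product, the trifluoromethyl group stands on the double-bond carbon C2 next to C7, and the para-nitrophenyl group stands on the double-bond carbon C3 next to C8.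

At B3LYP-D3(BJ)/def2-SVP in the gas phase: electronic energies, counted from the complex of the two partners; a bond's progress is the share made of its change in Wiberg bond order between the path's two ends. The step has a barrier of 26.5 kcal/mol and a reaction energy of -27.5 kcal/mol. The saddle point in numbers: C8-C3 2.70 Å (bond order 0.17) and C7-C1 1.94 Å (bond order 0.48). There the two forming bonds have come 33% of their way on the mean; in its class, 157 steps computed alike, the median is 33% and eight of ten lie between 31% and 35%: this step lies inside that span. These steps split at their median reaction energy, -31.9 kcal/mol: the more downhill half has its saddle points at a median of 32%, the other half at 34%: in this class the bonds have come less far at the saddle points of the more downhill steps; this step is of the less downhill half. Three classes, computed alike and ordered by their median reaction energies, each with that median and, behind it, the median of how far the bonds have come at its saddle points: 126 steps of the kind a 1,3-dipolar cycloaddition of an azomethine imine to an alkene: -37.4 kcal/mol, 31%; this step's own class, 157 steps: -31.9 kcal/mol, 33%; 110 steps of the kind a Chugaev elimination: +5.0 kcal/mol, 46%. A next step of this step's class has 2 points to allow for around the class's median: eight of ten or more of its steps keep within that; less far the more downhill that next step is.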